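What could anyone know about this step before any energy exists? The forecaster had the structures, the bonds that change, the level and the medium, and it had no number from the calculation: no length, no energy, no charge. The drawing is all that a reader has as well: `O=[N+]([O-])c1cccc(/[CH:2]=[S+:4]/[O-:7])c1.FC(F)(F)[C:8]#[CH:3]>>O=[N+]([O-])c1cccc([C@H:2]2[S:4][O:7][C:8](C(F)(F)F)=[CH:3]2)c1`. As drawn, from left to right, this step is a 1,3-dipolar cycloaddition of a sulfine (a thiocarbonyl oxide) to an alkyne. Partner A is `O=[N+]([O-])c1cccc(/[CH:2]=[S+:4]/[O-:7])c1`, which bears C2, S4 and O7, and partner B is `[CH:3]#[C:8]C(F)(F)F`, which bears C3 and C8.

What does the drawing fix? In partner A, C2 carries the nitrophenyl ring and a double bond to S4, and S4 carries O7. In partner B, C3 ends the triple bond with its hydrogen, and C8 bears the trifluoromethyl group. On the right of the arrow, C2, S4, O7, C8 and C3 make a five-membered ring. Two bonds form, C2-C3 and O7-C8. What the drawing leaves open is how high the pass is, how long those two bonds are at its top, and where on the path that top lies.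

The forecaster reasoned that C2 should be the nucleophilic end of partner A, which is probably mistaken, as in a sulfine that end is usually the oxygen. It reasoned that C3 should be the most electrophilic site of partner B. From that pairing one would expect the C2-C3 contact to be the tighter one at the transition state. From that same premise about C2, the forecaster argued that the oxygen end should be the weaker nucleophile, and it thought that C8 should be encumbered by the trifluoromethyl group. The O7-C8 contact would then stand clearly wider open. The forecaster judged the dipole modest and the alkyne weakly activated, and it reasoned that the lost translational and rotational freedom of two molecules coming together in the gas phase should add to the cost in free energy. It judged the forming distances neither very long nor near their product values, and it concluded that the transition state should sit centrally on the path.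

How many stages does the path have? Along the path the bonds change in one stage.

How far apart, then, do the reacting ends stand at the top, where the reacting atoms form a ring of five atoms? The optimised structure has C2-C3 at 2.24 Å at the transition state. The forecast of 2.22 Å for C2-C3 was 0.02 Å too short, which counts as a hit. For the contact between oxygen and the substituted carbon, the saddle point has O7-C8 at 2.11 Å. The forecast of 2.48 Å for O7-C8 was 0.37 Å too long.

What yardstick do these lengths need? The finished ring supplies it, with C2-C3 at 1.51 Å at the product end of the path and O7-C8 at 1.35 Å.

What of the bonding itself? By bond order is meant the Wiberg bond order in the IAO basis, by charge the IAO charge, at B3LYP-D3(BJ)/def2-SVP. The bond order of C2-C3 at the transition state, 0.32, and that of O7-C8, 0.29, are about the same. Their balance is expressed by a synchronicity of 0.92 at the transition state. Among the neighbouring bonds, the saddle point has a C2-S4 bond order of 1.31 at the transition state, a C3-C8 bond order of 2.50 and an S4-O7 bond order of 1.17.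

How far along the way to the product are the new bonds? C2-C3 has covered 31% of the way to its product bond order, and O7-C8 has covered 27% of the way to its product bond order. The two forming bonds have made 29% of their change in bond order on average. The blind forecast that the transition state would be central does not hold: the transition state is early.

Which orbital pairing lies closer across the two partners? The gap from the HOMO of partner A to the LUMO of partner B at B3LYP-D3(BJ)/def2-SVP, 6.5 eV, is larger than the gap from the HOMO of partner B to the LUMO of partner A at B3LYP-D3(BJ)/def2-SVP, 5.7 eV.

Only now does energy enter, and its terms need stating. Unless something else is named, an energy here is a free energy (harmonic, 1 M) at ωB97M-V/def2-TZVP on geometries from B3LYP-D3(BJ)/def2-SVP in the gas phase, and a barrier is counted from the separated molecules. What does the step as a whole amount to? The calculation arrives at a reaction energy in free energy (harmonic, 1 M) between the separate, relaxed molecules of the two sides at ωB97M-V/def2-TZVP//B3LYP-D3(BJ)/def2-SVP in the gas phase that comes to -42.1 kcal/mol.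

What does it cost to bend the partners into their saddle-point shapes, and what does their contact pay back? The 9.8 kcal/mol of electronic energy to distort partner A, the 9.6 kcal/mol of electronic energy to distort partner B and the electronic interaction energy of -10.7 kcal/mol between them add up to the barrier of 8.7 kcal/mol in electronic energy above the separated molecules at B3LYP-D3(BJ)/def2-SVP in the gas phase.

How firm is the height of the pass across methods? On the geometries optimised at B3LYP-D3(BJ)/def2-SVP, the saddle point's and those of the minima on both sides, the barrier in free energy (harmonic, 1 M) above the separated molecules in the gas phase comes to 20.2 kcal/mol at B3LYP-D3(BJ)/def2-SVP, 24.0 kcal/mol at M06-2X/6-311+G(d,p), 26.1 kcal/mol at PBE0-D3(BJ)/def2-TZVP, 24.3 kcal/mol at ωB97X-D/def2-SVP and 28.9 kcal/mol at ωB97M-V/def2-TZVP. The blind forecast of 26.0 kcal/mol for the barrier in free energy (harmonic, 1 M) above the separated molecules at ωB97M-V/def2-TZVP//B3LYP-D3(BJ)/def2-SVP in the gas phase was 2.9 kcal/mol too low.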